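Which bonds have to be made and broken in `C[C@@H:7]1[C:9](=[O:8])[CH2:1][CH:3]=[C:6]1c1cccc([N+](=O)[O-])c1>>C/[CH:7]=[C:6](\c1cccc([N+](=O)[O-])c1)[CH:3]=[CH2:1].[C-:9]#[O+:8]`? C7-C9 and C1-C9 break, and both belong to the carbonyl carbon C9.

The step drawn here, read from left to right, is a cheletropic loss of carbon monoxide from a cyclic ketone to a diene.

What is the reactant? It is a ketone with a five-membered ring of carbons, which runs C9, C1, C3, C6, C7 and back to C9. O8 is the carbonyl oxygen on C9, C1 is a methylene group between C9 and C3, and C3 and C6 share the ring double bond.

What sits at the reacting atoms? C7 carries a methyl group and one hydrogen, and it is the stereocentre of the ketone. C6 carries a phenyl ring with a nitro group at its meta position. C3 carries one hydrogen.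

What do the remaining ring atoms become? No bond forms between atoms that were apart in the ketone. C7-C6 rises to a double bond, C3-C1 rises to a double bond, and C6-C3 drops to a single bond. The chain C7, C6, C3, C1 is the diene, with C1 as its methylene end. C7 is an alkene carbon there, and its stereocentre is gone. The methyl group and the aryl group are drawn on the same side of C7-C6.

What leaves? C9 and O8 depart as carbon monoxide. C9-O8, drawn double in the ketone, is drawn triple in that molecule, with a formal negative charge on C9 and a formal positive charge on O8.

A barrier is counted from the reactant at its lowest located minimum; no structure was relaxed in a solvent model: each such model acts on the gas-phase geometries as they are; every barrier here is an electronic energy at B3LYP-D3(BJ)/def2-SVP. The barrier of this step is 53.4 kcal/mol in the gas phase, 55.8 kcal/mol in a conductor-like polarizable continuum model of acetonitrile; that makes a shift of +2.4 kcal/mol. Looking at all 453 counted steps of this class, this change of medium moves the barrier by +1.9 kcal/mol in the median; +1.0 kcal/mol to +2.4 kcal/mol covers eight of ten steps; this step belongs to those counted and lies at the upper edge of that span. With a further step of the class in view, the estimate of the barrier in the conductor-like model of acetonitrile is the value in the gas phase plus 1.9 kcal/mol; the margin on that is 0.9 kcal/mol, the span's greatest distance from the median; such a margin leaves the continuum model's own error aside. Taking this step as the case, 53.4 kcal/mol plus 1.9 kcal/mol is 55.3 kcal/mol; the barrier computed in the conductor-like model of acetonitrile is 55.8 kcal/mol; the gap, 0.5 kcal/mol, lies inside the margin; with nothing added the gap would be 2.4 kcal/mol.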